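The bonds to be made and broken can be read from the reaction as drawn, `FC(F)(F)[C:2]#[N+:5][S-:9].C/[CH:7]=[N:8]/c1ccc(Cl)cc1>>C[C@H:7]1[C:2](C(F)(F)F)=[N:5][S:9][N:8]1c1ccc(Cl)cc1`: C2-C7 and S9-N8 form, and no atom parts from its neighbour. C2-N5 is drawn triple on the left and double in the product, and C7-N8 drops to a single bond. The ring of the product holds five atoms: C7, C2, N5, S9 and N8. The step drawn here, read from left to right, is a 1,3-dipolar cycloaddition of a nitrile sulfide to an imine. This way round is computed here as a rival to the other one; whether partners of these two kinds take it in an experiment is not said here.

The saddle point of this step and the minima on both sides were optimised at B3LYP-D3(BJ)/def2-SVP, and every other level named below is a single point on those geometries. How high is the saddle point, how much energy separates the two sides, and what happens to each number when the level changes? In what follows, the level is B3LYP-D3(BJ)/def2-SVP in the gas phase and the energies are given in electronic energy, unless something else is named; a barrier is counted from the separated molecules.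

The optimised structures give a barrier in electronic energy above the separated molecules at B3LYP-D3(BJ)/def2-SVP in the gas phase that comes to 3.4 kcal/mol. For the whole step they give a reaction energy in electronic energy between the separate, relaxed molecules of the two sides at B3LYP-D3(BJ)/def2-SVP in the gas phase that comes to -35.4 kcal/mol.

What part does the dispersion term play in these numbers? The single point that leaves this term out has a barrier in electronic energy above the separated molecules at B3LYP/def2-SVP//B3LYP-D3(BJ)/def2-SVP in the gas phase that comes to 13.6 kcal/mol. The step as a whole has a reaction energy in electronic energy between the separate, relaxed molecules of the two sides at B3LYP/def2-SVP//B3LYP-D3(BJ)/def2-SVP in the gas phase that comes to -24.9 kcal/mol. At B3LYP-D3(BJ)/def2-SVP, in electronic energy, the D3(BJ) dispersion term lowers the barrier, counted from the separated molecules, by 10.2 kcal/mol.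

Next the basis set changes while the dispersion-corrected functional stays. This single point has a barrier in electronic energy above the separated molecules at B3LYP-D3(BJ)/def2-TZVP//B3LYP-D3(BJ)/def2-SVP in the gas phase that comes to 7.6 kcal/mol. Its figure for the step is a reaction energy in electronic energy between the separate, relaxed molecules of the two sides at B3LYP-D3(BJ)/def2-TZVP//B3LYP-D3(BJ)/def2-SVP in the gas phase that comes to -32.5 kcal/mol. Going from B3LYP-D3(BJ)/def2-SVP to B3LYP-D3(BJ)/def2-TZVP//B3LYP-D3(BJ)/def2-SVP, in electronic energy in the gas phase, raises the barrier, counted from the separated molecules, by 4.2 kcal/mol.

Two further levels remain, each with a functional of its own. One of them has a barrier in electronic energy above the separated molecules at M06-2X/def2-TZVP//B3LYP-D3(BJ)/def2-SVP in the gas phase that comes to 12.0 kcal/mol. The same single point has a reaction energy in electronic energy between the separate, relaxed molecules of the two sides at M06-2X/def2-TZVP//B3LYP-D3(BJ)/def2-SVP in the gas phase that comes to -39.8 kcal/mol. Going from B3LYP-D3(BJ)/def2-SVP to M06-2X/def2-TZVP//B3LYP-D3(BJ)/def2-SVP, in electronic energy in the gas phase, raises the barrier, counted from the separated molecules, by 8.6 kcal/mol.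

The remaining level has a barrier in electronic energy above the separated molecules at ωB97X-D/6-311+G(d,p)//B3LYP-D3(BJ)/def2-SVP in the gas phase that comes to 10.6 kcal/mol. For the step it has a reaction energy in electronic energy between the separate, relaxed molecules of the two sides at ωB97X-D/6-311+G(d,p)//B3LYP-D3(BJ)/def2-SVP in the gas phase that comes to -39.4 kcal/mol. Going from B3LYP-D3(BJ)/def2-SVP to ωB97X-D/6-311+G(d,p)//B3LYP-D3(BJ)/def2-SVP, in electronic energy in the gas phase, raises the barrier, counted from the separated molecules, by 7.2 kcal/mol.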